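We have two reactions on the board, `O[CH3:3].C[C:6](N)=[O:5]>>C[C:6](N)([OH:5])[CH2:3]O` as the first reaction and `[H]/[N:9]=[CH:2]\O.C[NH:1][CH:8]=O>>C[NH:1][NH:9][C@H:2](O)[CH:8]=O` as the second reaction. When methanol joins its carbon to the carbonyl carbon of acetamide, and when a formamide with a methyl group on nitrogen joins its formyl carbon to the imine carbon of a hydroxyl-bearing imine, which of the two barriers is the higher, and what becomes of the gap between them on the way from electronic energy to free energy?

Let us take the first reaction and read it atom by atom. Methanol is a plain alcohol. Its carbon is C3, which carries a hydroxyl group and three hydrogens, and we call one of those hydrogens H3. The partner is acetamide, and its centre is C6: a methyl group, an amino group and a double bond to O5 all sit on that carbon. Now we follow the labels across the arrow. C3-C6 forms, a new carbon-carbon bond. H3-O5 forms, so the carbonyl oxygen ends as a hydroxyl oxygen. C3-H3 breaks. C6-O5 drops to a single bond. The reacting atoms, C3, H3, O5 and C6, form a ring of four atoms at the saddle point. On the right of the arrow, C6 bears four groups: the methyl group, the amino group, the new hydroxyl group on O5, and C3 with its own hydroxyl group and two remaining hydrogens. The carbonyl group has gone, and an amino group and a hydroxyl group now share one carbon. At the start, the hydrogens of this reaction sit on C3, on the hydroxyl oxygen of methanol, and on the methyl group and the amino nitrogen of acetamide.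

Now the second reaction, read the same way. In the imine, N9 carries one hydrogen and a double bond to C2, and C2 carries one hydrogen and a hydroxyl group. In the formamide, N1 bears a methyl group and one hydrogen and is bonded to C8, and C8 carries one hydrogen and a double bond to oxygen. C8-C2 forms. N1-N9 forms. N1-C8 breaks. C2-N9 drops to a single bond. The reacting atoms, C8, C2, N9 and N1, form a ring of four atoms at the saddle point. The product is an open chain: the methyl group on N1, N1 on N9, N9 on C2, C2 on C8. A nitrogen-nitrogen bond stands in the middle of that chain, and C8 ends the chain as an aldehyde carbon. C2 bears a hydroxyl group, a hydrogen, N9 and C8, and the drawing gives it a fixed configuration. The hydrogens here sit on the methyl group, on N1, on N9, on C2, on C8 and on the hydroxyl oxygen, and each stays on its atom across the arrow.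

The two drawings have a common shape. In each, a single bond adds across a double bond: one end of the single bond goes to the carbon of the double bond, and the other end goes to its oxygen or nitrogen. In each, a new carbon-carbon bond appears. The double bond that takes the addition joins carbon to oxygen in the first reaction and carbon to nitrogen in the second reaction. The single bond that breaks joins carbon to hydrogen in the first reaction and nitrogen to carbon in the second reaction. The first reaction ends with its carbonyl group gone, and the second reaction ends with a carbonyl group at the end of its chain. The substituents differ as well, with a methyl group on carbon in acetamide and a methyl group on nitrogen in the formamide. Laid side by side on the board, one or more of the bonds that form or break in the first reaction end at a hydrogen atom, in the second reaction none does; both start from two molecules and end as one; the two are paired because their electronic barriers lie within 5.0 kcal/mol, their heavy atoms within three, they share no molecule and are not of one class.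

The level is ωB97M-V/def2-TZVP on geometries from B3LYP-D3(BJ)/def2-SVP in the gas phase throughout; each barrier is counted from the separated molecules. Temperature 298.15 K; zero-point and thermal terms from a frequency calculation at B3LYP-D3(BJ)/def2-SVP.

The barrier of the first reaction, kind by kind, in kcal/mol: 78.8 (electronic energy), 77.0 (with zero-point energy), 76.0 (enthalpy), 89.3 (free energy, harmonic, 1 atm), 87.0 (free energy, low modes after Grimme, 1 M). The second reaction's barrier in kcal/mol: electronic energy 83.4; with zero-point energy 84.3; enthalpy 83.0; free energy (harmonic, 1 atm) 97.2; free energy (low modes after Grimme, 1 M) 95.3.

From 1 atm to 1 M both free-energy barriers fall by 1.9 kcal/mol at 298.15 K (RT ln 24.46): in each reaction two molecules become one saddle point. What is left of the last step once the standard state is set aside, -0.4 in the first reaction and 0.0 kcal/mol in the second, is the low modes' treatment after Grimme.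

In electronic energy the second reaction's barrier is the higher by 4.6 kcal/mol, in free energy (low modes after Grimme, 1 M) by 8.3 kcal/mol: the gap has grown by 3.7 kcal/mol. Zero-point energy gives -2.7, the step to enthalpy +0.3, the step to free energy -0.9 and the last step -0.4 kcal/mol to the first reaction's barrier less the second's; a plus raises the first reaction's barrier against the second's. No other step moves the gap as far as zero-point energy does; among pairs of this kind (a hydrogen at the changing bonds in one reaction alone; both from two molecules to one) chosen as this one is, computed alike, in which one step leads at all, it is that step in 57 of every 100. With zero-point energy the first reaction's barrier changes by -1.8 and the second reaction's by +0.9 kcal/mol: the lower step is the first reaction's.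

C3-H3 sits in methanol, on the carbon that carries the hydroxyl group. Counted off the drawings, the first reaction has nine bonds to hydrogen at its start and the second eight. Above 2,500 cm-1 the first reaction has nine modes in the two separate molecules and eight at the saddle point, the second eight and eight; in both the first count equals the number of bonds to hydrogen atoms; in the first reaction one bond to hydrogen breaks, C3-H3, and one such mode is missing at the saddle point; in the second reaction none breaks and none is missing. The modes above 2,500 cm-1 move the first reaction's barrier by -4.7 and the second's by -0.7 kcal/mol: the first reaction's part is the lower; all other modes together move the first's by +2.9 and the second's by +1.6 kcal/mol.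

The zero-point step is the lower where a hydrogen is among the atoms whose bonds form or break, as in 67 of 100 pairs of this kind; here every pair of the kind is counted, whichever step leads, and only the two zero-point steps are compared. Stretches of bonds to hydrogen make up the modes above 2,500 cm-1; the first reaction's saddle point has one such stretch fewer than the two separate molecules, that of the bond to hydrogen that breaks, and that stretch's zero-point energy comes off the barrier; all other modes together close again 1.3 kcal/mol of the gap of 4.0 kcal/mol that the modes above 2,500 cm-1 put between the two zero-point steps.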